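The groups at the reacting atoms can be read straight off the drawing: `C[CH2:3][O:8][NH:2]C(N)N>>C[CH2:3][N@H+:2](C(N)N)[O-:8]`. What changes in this step is this: a carbon-nitrogen bond forms and a carbon-oxygen bond breaks; the class of this step holds steps that start from one molecule, taken from two public data sets and computed anew, that share one pattern of such changes with it. For the class it counts which bonds change and which of them share an atom, nothing else in the molecule; no member has more than 10 non-hydrogen atoms.

The reactant is an open chain of seven non-hydrogen atoms, with single bonds throughout and no formal charge. C3 is the methylene carbon of an ethyl group: it bears a methyl group, two hydrogens and O8. The oxygen O8 has two neighbours, C3 on one side and N2 on the other, and the three reacting atoms are bonded in the sequence C3, O8, N2. The nitrogen N2 bears O8, one hydrogen and a diaminomethyl group, whose carbon carries two amino groups and a hydrogen of its own. That carbon is unlabelled and takes part in neither bond change.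

C3-O8 breaks and C3-N2 forms in the same step, and the ethyl group ends up on the atom next to the one that carried it. In the product, N2 has four substituents: the ethyl group through the new bond to C3, O8, its hydrogen and the diaminomethyl group. It carries a formal positive charge, and the drawing gives this nitrogen a defined configuration. O8 is now bound to N2 alone and carries a formal negative charge, which leaves the product overall neutral with its two formal charges on neighbouring atoms.

B3LYP-D3(BJ)/def2-SVP for energies, geometries and harmonic frequencies alike, an ideal gas at 298.15 K and 1 atm; in this class one molecule passes through the saddle point, and barriers count from the minimum at the reactant end of the path. From electronic to Gibbs free energy a barrier adds three changes: zero-point energy, thermal enthalpy, and entropy times minus the temperature. For this step the calculation gives 75.6 kcal/mol in electronic energy and 73.8 kcal/mol in free energy: its correction is -1.8 kcal/mol. In the 111 steps counted for this class the median correction is -1.6 kcal/mol, four in five from -2.4 kcal/mol to -0.5 kcal/mol; this step's correction lies inside that range. With only the electronic barrier of a further step in hand: take off 1.6 kcal/mol, keep 1.1 kcal/mol as margin; at least four of five counted steps lay inside. Here: 75.6 kcal/mol less 1.6 kcal/mol leaves 74.0 kcal/mol, against 73.8 kcal/mol computed: 0.2 kcal/mol apart, inside the margin.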